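`c1cc(Br)ccc1NC([NH:1][C:2]1([C:8]([NH:3][c:5]2ncccc2)=[O:4])CCCC1)=[O:7]`

C8 carries O4 and hangs on C2, a cyclopentane carbon that also holds N1 of a urea. N3 carries H3 and a pyridine ring, joined through C5, whose ring nitrogen sits beside C5. I draw it: `c1cc(Br)ccc1NC([NH:1][C:2]1([C:8]([NH:3][c:5]2ncccc2)=[O:4])CCCC1)=[O:7]`. The motion is a turn about the bond from carbon to nitrogen of an N-aryl amide. I follow the urea outward from N1. Its carbonyl oxygen is O7, and its far nitrogen holds a benzene ring with bromine opposite that nitrogen. I see that H3 and O7 sit on separate arms of C2. The drawing leaves me with questions. Which atom stands on the side of O4 at each end? Do the bonds around N3 stay in one plane? Does H3 keep its contact with O7? What else turns along? The origin of both energies and geometries is a neural network potential named OrbMol v2. I begin with the atoms around the axis. The side of O4 is held by C5 in the starting form and by H3 in the final form. In the starting form the torsion angle O4-C8-N3-H3 is about 180°, at the top of the barrier 126°, in the final form about 25°. The torsion angle O4-C8-N3-C5 is about 0° in the starting form, -106° at the top of the barrier and about -175° in the final form. At the top of the barrier both groups on N3 lean away from O4, one on each face of the carbonyl plane. Now I read the bond itself and its nitrogen. In the starting form C8-N3 is 1.36 Å, at the top of the barrier 1.43 Å, in the final form 1.38 Å. The angle sum at N3 goes from 360° in the starting form to about 340° at the top of the barrier and to 357° in the final form. I check the neighbours of C8. C8-O4 moves from 1.22 Å through 1.20 Å at the top of the barrier to 1.21 Å. C8-C2 keeps the value 1.54 Å from start to end. I look across to the urea arm. At the top of the barrier the contact H3···O7 stands at 2.1 Å; it is 1.9 Å in the starting form and 3.5 Å in the final form. At the top of the barrier the torsion N1-C2-C8-O4 comes to 169°; it is about 120° in the starting form and about -150° in the final form. A turn about C2-C8 comes with the motion. At the pyridine end I find one further motion. A turn about N3-C5 comes with the motion. I keep one limit in mind. Only one of the two ways over the top was computed. I turn to the energies. Counting starts at the starting form, in gas-phase electronic energy. The climb costs a 14.2 kcal/mol barrier. The path began from one initial conformer. Counted from the start, the final form is 6.9 kcal/mol higher. The final form faces a return barrier of 7.3 kcal/mol. I note where these energies come from. OrbMol v2 aims to copy ωB97M-V in def2-TZVPD.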